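Take the step as drawn, `O=C(O)C[CH:2](O)[N+:5]#[C-:8]>>O=C(O)C[CH:2](O)[C:8]#[N:5]`, and look at what sits on the reacting atoms. The class of this step gathers steps that start from one molecule, drawn from a public data set and recomputed alike, in each of which, as here, a carbon-carbon bond forms and a carbon-nitrogen bond breaks. The class takes in which changing bonds share an atom and leaves out all else in a structure; in size the members go up to 10 non-hydrogen atoms.

What does C2 carry in the reactant? It bears one hydrogen, a hydroxyl group, a methylene group and N5 of an isocyano group. The methylene carbon is bound in turn to the carbon of a carboxylic acid group, and so no carbonyl group stands directly on C2. What sits on N5? Besides C2 it has one neighbour, C8, joined to it by a triple bond, and it carries a formal positive charge. And C8? It is the end of the chain: N5 is its sole neighbour, and it carries a formal negative charge. The reactant is an open chain with no ring anywhere in the drawing.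

Which bonds must change to reach the product? There are two, and they share C2: C2-N5 breaks and C2-C8 forms, in the same step. What is new in the product? C2 now bears C8 of a cyano group, N5 is the end of the chain and is bound to C8 alone, and neither of these two atoms carries a formal charge.

Barriers from the minimum at the reactant end of the path, in electronic energy, in the gas phase, on geometries optimised at B3LYP-D3(BJ)/def2-SVP. From B3LYP-D3(BJ)/def2-SVP to ωB97M-V/def2-TZVP this step's barrier goes from 39.9 kcal/mol to 35.9 kcal/mol: by -4.0 kcal/mol. Eight of ten of the 155 steps of its class computed alike show a move between -5.1 kcal/mol and +6.3 kcal/mol, with a median of +0.3 kcal/mol: this step lies inside that span. In the median the class hardly moves, by +0.3 kcal/mol: what matters is the allowance; what carries over to a next step computed alike is the barrier at B3LYP-D3(BJ)/def2-SVP plus the class's median, with an allowance of 6.0 kcal/mol, as an estimate of the barrier at ωB97M-V/def2-TZVP: the sum lay that near in eight of ten or more of the steps counted. Taken as it is, this step's barrier at B3LYP-D3(BJ)/def2-SVP misses the one at ωB97M-V/def2-TZVP by 4.0 kcal/mol; with the median added it reads 40.2 kcal/mol and misses by 4.3 kcal/mol: within the allowance; here the barrier at B3LYP-D3(BJ)/def2-SVP taken as it is lies nearer than the sum. This step is itself among the 155 steps counted.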